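`N#CC[C@H:6]1[CH2:3][C:4](=O)[CH2:9]1`

Two ring bonds have to break, C3-C6 and C9-C4, while C3-C4 rises to a double bond and C6-C9 rises to a double bond. C4 carries the carbonyl oxygen, and C6 carries the side chain that ends in the cyano group. The four-membered ring of `N#CC[CH:6]1[CH2:3][C:4](=O)[CH2:9]1` opens into two molecules: `[CH2:9]=[CH:6]CC#N`, which holds C6 and C9, and `[CH2:3]=[C:4]=O`, which holds C3 and C4. The step drawn here, read from left to right, is a [2+2] cycloreversion of a cyclobutanone to a ketene and an alkene. The saddle point of this step and the minima on both sides were optimised at B3LYP-D3(BJ)/def2-SVP in gas phase; every other level here is a single point on those geometries. How far does the barrier differ from one level to the next, and how far does the reaction energy? Energies are given in electronic energy at B3LYP-D3(BJ)/def2-SVP in the gas phase, unless something else is named, and a barrier is counted from the reactant at its lowest located minimum.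

The first single point swaps the basis set alone. In electronic energy in the gas phase, the change from B3LYP-D3(BJ)/def2-SVP to B3LYP-D3(BJ)/6-31G(d)//B3LYP-D3(BJ)/def2-SVP moves the barrier, counted from the reactant at its lowest located minimum, by 0.1 kcal/mol, which counts as about the same. At the next level, functional and basis set both differ from those of the geometry. In electronic energy in the gas phase, the change from B3LYP-D3(BJ)/def2-SVP to M06-2X/6-31G(d)//B3LYP-D3(BJ)/def2-SVP raises the barrier, counted from the reactant at its lowest located minimum, by 7.2 kcal/mol. Back on the basis set of the geometry, with the functional swapped, in electronic energy in the gas phase, the change from B3LYP-D3(BJ)/def2-SVP to PBE0-D3(BJ)/def2-SVP//B3LYP-D3(BJ)/def2-SVP raises the barrier, counted from the reactant at its lowest located minimum, by 5.9 kcal/mol. A further functional enters with a different basis set. In electronic energy in the gas phase, the change from B3LYP-D3(BJ)/def2-SVP to ωB97X-D/6-311+G(d,p)//B3LYP-D3(BJ)/def2-SVP raises the barrier, counted from the reactant at its lowest located minimum, by 5.9 kcal/mol. The last level keeps that functional on the basis set of the geometry, and there in electronic energy in the gas phase, the change from B3LYP-D3(BJ)/def2-SVP to ωB97X-D/def2-SVP//B3LYP-D3(BJ)/def2-SVP raises the barrier, counted from the reactant at its lowest located minimum, by 9.5 kcal/mol.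

What, then, are the barriers themselves? With the saddle point and the minima on both sides kept as optimised at B3LYP-D3(BJ)/def2-SVP, the barrier in electronic energy above the reactant at its lowest located minimum in the gas phase comes to 53.5 kcal/mol at B3LYP-D3(BJ)/def2-SVP, 53.4 kcal/mol at B3LYP-D3(BJ)/6-31G(d), 60.7 kcal/mol at M06-2X/6-31G(d), 59.4 kcal/mol at PBE0-D3(BJ)/def2-SVP, 59.4 kcal/mol at ωB97X-D/6-311+G(d,p) and 63.0 kcal/mol at ωB97X-D/def2-SVP.

Now the energy between the two sides of the step, taken in the same order of levels. At the geometry's own level, the calculation arrives at a reaction energy in electronic energy between the separate, relaxed molecules of the two sides at B3LYP-D3(BJ)/def2-SVP in the gas phase that comes to 27.5 kcal/mol. The swap of basis set alone brings a reaction energy in electronic energy between the separate, relaxed molecules of the two sides at B3LYP-D3(BJ)/6-31G(d)//B3LYP-D3(BJ)/def2-SVP in the gas phase that comes to 29.5 kcal/mol. Next in the sequence stands a reaction energy in electronic energy between the separate, relaxed molecules of the two sides at M06-2X/6-31G(d)//B3LYP-D3(BJ)/def2-SVP in the gas phase that comes to 32.2 kcal/mol. Then comes a reaction energy in electronic energy between the separate, relaxed molecules of the two sides at PBE0-D3(BJ)/def2-SVP//B3LYP-D3(BJ)/def2-SVP in the gas phase that comes to 36.4 kcal/mol. The two levels that share a functional come at the end, with a reaction energy in electronic energy between the separate, relaxed molecules of the two sides at ωB97X-D/6-311+G(d,p)//B3LYP-D3(BJ)/def2-SVP in the gas phase that comes to 29.5 kcal/mol in one case and a reaction energy in electronic energy between the separate, relaxed molecules of the two sides at ωB97X-D/def2-SVP//B3LYP-D3(BJ)/def2-SVP in the gas phase that comes to 33.9 kcal/mol in the other.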